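Bonds to make and break in `CO/[CH:6]=[CH:7]/[CH2:1][B:3](C)C>>CO[C@@H:6]([CH:7]=[CH2:1])[B:3](C)C`: B3-C6 forms, B3-C1 breaks. Reading the drawing, C6 carries the methoxy group and is doubly bonded to C7, while C1 is a methylene end holding the boron with its two methyl groups. On the product side the boron is bonded to C6, the carbon with the methoxy group, and it keeps both methyl groups. C1-C7 rises to a double bond. C7-C6 drops to a single bond. The step drawn here, read from left to right, is a 1,3-borotropic shift of an allylboron compound.

Two things are open for me here. How high is the saddle point between these structures? And when I write down "the barrier", which number do I actually mean, given that one saddle point carries several correct values?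

I need a fixed convention to start from. The setting, unless another is named: electronic energy, ωB97M-V/def2-TZVP//B3LYP-D3(BJ)/def2-SVP, the gas phase, with a barrier measured from the reactant at its lowest located minimum. Starting from that plain case, the calculation gives a barrier that comes to 17.4 kcal/mol above the reactant at its lowest located minimum, in electronic energy at ωB97M-V/def2-TZVP//B3LYP-D3(BJ)/def2-SVP in the gas phase.

Now I walk through the kinds of energy, one at a time, keeping that saddle point and that reactant. With zero-point energy included, the step has a barrier that comes to 18.0 kcal/mol above the reactant at its lowest located minimum, in electronic energy with zero-point energy at ωB97M-V/def2-TZVP//B3LYP-D3(BJ)/def2-SVP in the gas phase.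

Enthalpy is the next kind. The enthalpy of activation is the enthalpy of the saddle point minus the enthalpy of the reactant, which is the heat taken up at constant pressure in reaching the top of the path. For this step the computed value is a barrier that comes to 17.2 kcal/mol above the reactant at its lowest located minimum, in enthalpy at ωB97M-V/def2-TZVP//B3LYP-D3(BJ)/def2-SVP in the gas phase.

Free energy comes after that. In its harmonic form the step has a barrier that comes to 20.1 kcal/mol above the reactant at its lowest located minimum, in free energy (harmonic, 1 atm) at ωB97M-V/def2-TZVP//B3LYP-D3(BJ)/def2-SVP in the gas phase. With the low modes given their own treatment and the changed standard state, the entry is a barrier that comes to 19.2 kcal/mol above the reactant at its lowest located minimum, in free energy (low modes after Grimme, 1 M) at ωB97M-V/def2-TZVP//B3LYP-D3(BJ)/def2-SVP in the gas phase.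

Now I hold the geometries fixed and swap the method used for the energy, asking what each one gives for this one saddle point. Side by side, with the saddle point and the minima on both sides kept as optimised at B3LYP-D3(BJ)/def2-SVP, the barrier in electronic energy above the reactant at its lowest located minimum in the gas phase comes to 19.5 kcal/mol at B3LYP-D3(BJ)/def2-SVP, 21.1 kcal/mol at B3LYP-D3(BJ)/def2-TZVP, 16.3 kcal/mol at M06-2X/def2-TZVP, 18.7 kcal/mol at ωB97X-D/def2-TZVP and 17.4 kcal/mol at ωB97M-V/def2-TZVP. Each can be read against the method of the geometry. Taking that as the reference, from B3LYP-D3(BJ)/def2-SVP to M06-2X/def2-TZVP//B3LYP-D3(BJ)/def2-SVP the barrier, counted from the reactant at its lowest located minimum, falls by 3.2 kcal/mol; both barriers are in electronic energy in the gas phase.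

What does a solvent model do to the barrier? For acetonitrile, at B3LYP-D3(BJ)/def2-SVP, in electronic energy, the SMD (solvation model based on density) continuum model of acetonitrile in place of the gas phase moves the barrier, counted from the reactant at its lowest located minimum, by 0.1 kcal/mol: the two values count as about the same.

Where does the step lead? The step has a reaction energy of 6.0 kcal/mol between the minima at the two ends of the path, in electronic energy at B3LYP-D3(BJ)/def2-SVP in the gas phase. It also has a reaction energy of 4.7 kcal/mol between the minima at the two ends of the path, in electronic energy at ωB97M-V/def2-TZVP//B3LYP-D3(BJ)/def2-SVP in the gas phase.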